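How high is the barrier of the step `C=C/C=C/[c:5]1o[cH:6][cH:2][cH:3]1.C1COC([CH:9]=[O:4])O1>>C=C/C=C/[C@@:5]12O[C@@H:6]([CH:2]=[CH:3]1)[O:4][C@@H:9]2C1OCCO1`, and what does that number depend on?

C5 is a furan carbon beside the ring oxygen and carries the dienyl chain. C6, on the other side of that oxygen, bears a hydrogen. C9 is the aldehyde carbon, double-bonded to O4 and joined to the acetal carbon of the dioxolane ring. Two bonds form, C5-C9 and C6-O4. C3-C2 rises to a double bond, while C5-C3, C2-C6 and C9-O4 each drops to a single bond. On this exo path the reacting atoms form a ring of six atoms at the transition state.

The step drawn here, read from left to right, is a hetero-Diels-Alder reaction of a diene with a heterodienophile.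

The forecaster reasoned that the furan gives up its ring stabilization in the product, and that the one-atom oxygen bridge adds a further cost. The forecaster judged the aldehyde a mediocre dienophile because the neighbouring acetal carbon offers no conjugating acceptor. The forecaster concluded that the barrier should lie above what an activated alkene would give. It reasoned that the two new sigma bonds should outweigh the costs and leave the reaction energy on the downhill side.

Unless something else is named, an energy here is an electronic energy at ωB97M-V/def2-TZVP on geometries from B3LYP-D3(BJ)/def2-SVP in the gas phase and a barrier is counted from the separated molecules. For this step the calculation gives a 22.4 kcal/mol barrier in electronic energy above the separated molecules at ωB97M-V/def2-TZVP//B3LYP-D3(BJ)/def2-SVP in the gas phase. As to the height of the climb, the blind forecast of 27.0 kcal/mol for the barrier in electronic energy above the separated molecules at ωB97M-V/def2-TZVP//B3LYP-D3(BJ)/def2-SVP in the gas phase proved 4.6 kcal/mol too high.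

The first correction brings a 24.1 kcal/mol barrier in electronic energy with zero-point energy above the separated molecules at ωB97M-V/def2-TZVP//B3LYP-D3(BJ)/def2-SVP in the gas phase. The next kind of energy shows a 23.2 kcal/mol barrier in enthalpy above the separated molecules at ωB97M-V/def2-TZVP//B3LYP-D3(BJ)/def2-SVP in the gas phase. The move to free energy yields a 38.1 kcal/mol barrier in free energy (harmonic, 1 atm) above the separated molecules at ωB97M-V/def2-TZVP//B3LYP-D3(BJ)/def2-SVP in the gas phase. Treating the low modes separately gives a 38.6 kcal/mol barrier in free energy (low modes after Grimme, 1 atm) above the separated molecules at ωB97M-V/def2-TZVP//B3LYP-D3(BJ)/def2-SVP in the gas phase.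

The standard state of a free energy is the reference concentration or pressure at which every species is counted, and for dissolved species it is a fixed molarity. With the molar state the harmonic treatment stands at a 36.2 kcal/mol barrier in free energy (harmonic, 1 M) above the separated molecules at ωB97M-V/def2-TZVP//B3LYP-D3(BJ)/def2-SVP in the gas phase. The low-mode treatment in that state comes to a 36.7 kcal/mol barrier in free energy (low modes after Grimme, 1 M) above the separated molecules at ωB97M-V/def2-TZVP//B3LYP-D3(BJ)/def2-SVP in the gas phase.

The other starting point is the complex that the two partners form, and there the calculation places a 26.7 kcal/mol barrier in electronic energy above the complex of the two partners at ωB97M-V/def2-TZVP//B3LYP-D3(BJ)/def2-SVP in the gas phase. The corresponding free-energy figure is a 29.7 kcal/mol barrier in free energy (low modes after Grimme, 1 M) above the complex of the two partners at ωB97M-V/def2-TZVP//B3LYP-D3(BJ)/def2-SVP in the gas phase.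

How far apart do the two zeros lie? Counted from the complex of the two partners the barrier in electronic energy at B3LYP-D3(BJ)/def2-SVP in the gas phase is 6.3 kcal/mol higher than counted from the separated molecules. One caution: in a basis of this size each partner borrows the other's basis functions once the two are close, which lowers the complex and the transition state by a few kcal/mol against the separated molecules (basis-set superposition).

The step leads to the bicyclic product `C=C/C=C/[C@@]12C=C[C@@H](O[C@@H]1C1OCCO1)O2`. The step has a reaction energy of 5.8 kcal/mol in electronic energy between the minima at the two ends of the path at ωB97M-V/def2-TZVP//B3LYP-D3(BJ)/def2-SVP in the gas phase. The same two ends give a reaction energy of 14.0 kcal/mol in electronic energy between the minima at the two ends of the path at B3LYP-D3(BJ)/def2-SVP in the gas phase. The two sides also show a reaction energy of 1.5 kcal/mol in electronic energy between the separate, relaxed molecules of the two sides at ωB97M-V/def2-TZVP//B3LYP-D3(BJ)/def2-SVP in the gas phase. For the overall balance, the blind forecast of -4.0 kcal/mol for the reaction energy in electronic energy between the separate, relaxed molecules of the two sides at ωB97M-V/def2-TZVP//B3LYP-D3(BJ)/def2-SVP in the gas phase proved 5.5 kcal/mol too low.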